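`CN(C)[C:6](=[CH2:3])[CH2:1][S@@+:8](C)[CH2-:2]`

Five atoms make up the ring at the saddle point, S8, C1, C6, C3 and C2, and every bond that changes lies on it. The step as drawn, left to right: `CN(C)[C:6](=[CH2:3])[CH2:1][S@@+:8](C)[CH2-:2]>>CN(C)[C:6]([CH2:3][CH2:2][S:8]C)=[CH2:1]`. The step drawn here, read from left to right, is a [2,3]-sigmatropic rearrangement of an allylic sulfonium or ammonium ylide.

Start with the reactant. S8 is sulfur with a positive formal charge and three carbons on it: a methyl group, C1 and C2. C2 is a methylene carbon with a negative formal charge. The two formal charges cancel, and the molecule is neutral overall. S8 is drawn with a defined configuration. C1 is a plain methylene carbon linking S8 to C6. C6 is an alkene carbon: it bears C1, the nitrogen of the dimethylamino group, and a double bond to C3, a terminal methylene. The three carbons C1, C6 and C3 are the allyl part; S8 and C2 are the ylide part.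

Now the bonds. C3-C2 forms, joining the carbanion carbon to the terminal methylene. C1-S8 breaks. C6-C1 rises to a double bond, and C3-C6 drops to a single bond. The methyl group stays on S8, C2 stays on S8 as well, and the dimethylamino group stays on C6.

The product has no formal charges. S8 is now a thioether sulfur bearing the methyl group and C2, with no stereocentre left. C2 and C3 form a new two-carbon link between sulfur and C6, and C1 is now the terminal methylene of the new double bond.

Both barriers count from the reactant at its lowest located minimum, at B3LYP-D3(BJ)/def2-SVP in the gas phase, with geometries and harmonic frequencies of that level; in this class one molecule passes through the saddle point. Zero-point energy is what a molecule's vibrations keep at absolute zero; a barrier takes in its change from starting point to saddle point. This reaction's barrier: 1.6 kcal/mol in electronic energy, 1.1 kcal/mol with zero-point energy; the correction is -0.5 kcal/mol. Over 31 counted reactions of the class: a median of -0.8 kcal/mol, -1.2 kcal/mol to -0.5 kcal/mol for four in five. For a further reaction of the class: its electronic barrier less 0.8 kcal/mol, margin 0.4 kcal/mol: enough in at least four of five counted reactions. Here: 0.8 kcal/mol with the median correction, 1.1 kcal/mol by the calculation: 0.3 kcal/mol apart, inside the margin.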